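Bonds to settle in `[N-:9]=[N+:6]=[O:5].FC(F)(F)c1ccc([C:8]#[CH:2])cc1>>FC(F)(F)c1ccc(-[c:8]2[o:5][n:6][n:9][cH:2]2)cc1`: O5-C8 and N9-C2 have to be made, and no bond has to be broken outright. The step drawn here, read from left to right, is a 1,3-dipolar cycloaddition of nitrous oxide to an alkyne.

Left side, two molecules. The first, `[N-:9]=[N+:6]=[O:5]`, is a chain of three atoms: N6 in the middle with a formal plus, N9 at one end with a formal minus, and O5 at the other end, formally neutral. The second, `[CH:2]#[C:8]c1ccc(C(F)(F)F)cc1`, is a terminal alkyne, with C2 and C8 joined by a triple bond. C2 carries one hydrogen. C8 carries a benzene ring, and that ring has a trifluoromethyl group para to C8.

Right side, one molecule, `FC(F)(F)c1ccc(-c2cnno2)cc1`: a five-membered ring of one oxygen, two nitrogens and two carbons, with the benzene ring attached to it as a substituent.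

Note to self on which end goes where: O5, the oxygen end of the chain, is bonded to C8, the carbon with the aryl group. N9, the nitrogen end, is bonded to C2, the carbon with the hydrogen. O5 has N6 as its one bonded atom on the left and gains C8 as a second on the right, and N9 likewise gains C2 beside N6. O5-N6 is double on the left and drops to a single bond on the right. C8-C2 is triple on the left and a ring bond on the right. The formal plus on N6 and the formal minus on N9 are gone on the right.

Both reaction energies are differences between the separate, relaxed molecules of the two sides, product side less reactant side; energies, geometries and harmonic frequencies alike come from B3LYP-D3(BJ)/def2-SVP, gas phase; the class is one in which two molecules become one. A correction of +3.6 kcal/mol leads from this step's reaction energy of -45.3 kcal/mol in electronic energy to -41.7 kcal/mol with zero-point energy. Every vibration keeps some energy even at absolute zero, its zero-point energy, and the correction is the change of that energy; one molecule made from two has more vibrations than the two had together. Whatever the class, over 30,156 computed steps in which two molecules become one, the largest with 28 non-hydrogen atoms, the corrections have their median at +4.5 kcal/mol; +3.4 kcal/mol to +5.6 kcal/mol holds four in five; without a class to go by, the rule by the count of molecules gives the estimate: the electronic reaction energy plus 4.5 kcal/mol, with a margin of 1.1 kcal/mol. That count is mostly of cycloadditions, though, and a whole class of any kind can lie outside its margin. +3.6 kcal/mol is the median correction of 119 counted steps of this one class; four in five of them lie from +3.3 kcal/mol to +3.8 kcal/mol; this step lies inside that range. On a further step of the class the estimate of the reaction energy with zero-point energy is its electronic reaction energy plus 3.6 kcal/mol, with a margin of 0.3 kcal/mol, that range's farthest reach from its median, which covers at least four in five of the counted steps; such a margin covers the correction alone and says nothing of how accurate either reaction energy is. On this step the rule by the count of molecules gives -40.8 kcal/mol against -41.7 kcal/mol computed: 0.9 kcal/mol apart, inside the count's margin of 1.1 kcal/mol. The class's rule on this step: -45.3 kcal/mol plus 3.6 kcal/mol gives -41.7 kcal/mol, which is the computed value to the tenth; of the two the class's rule lands nearer.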